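Let us look at the drawing together: `C(n1c([nH]c(c2c1[n:7]ccn2)=O)=O)c1ccccc1.C[CH2:9][Br:6]>>[n+:7]1([CH2:9]C)c2c(c([nH]c(=O)n2Cc2ccccc2)=O)ncc1.[Br-:6]`. N7 is a ring nitrogen with no hydrogen and no group on it, and it shares its six-membered ring with a second nitrogen. One neighbour of N7 is a ring carbon bearing hydrogen; the other is a ring-fusion carbon that also bears the ring nitrogen carrying the benzyl group. In the bromoethane, C9 is a methylene carbon with a methyl group and Br6 on it. On the right of the arrow, N7 bears the ethyl group and a formal positive charge, and Br6 stands alone as bromide with a formal negative charge. N7-C9 forms and C9-Br6 breaks.

The step is an SN2 attack on an alkyl halide by the ring nitrogen of a pyridine-type heteroarene.

What do we mean, then, when we say "the barrier" of this step? How high is it, in which kind of energy, and counted from where?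

We need one convention for our figures: barriers count from the separate molecules, as gas-phase electronic energy, except where stated. The source of energies and structures is a neural network potential, OrbMol v2. For our step the computation shows a barrier that comes to 45.3 kcal/mol above the isolated molecules, in electronic energy. The path was followed from a single starting conformer.

Now let us leave bare electronic energy and go to free energy, with its low modes treated after Grimme. That treatment counts each vibration as something between an oscillator and a free rotor, closer to the rotor the softer the vibration. In free energy (low modes after Grimme, 298 K, 1 atm), the barrier from the separated molecules stands 13.5 kcal/mol higher than in electronic energy. The free-energy barrier itself is a barrier that comes to 58.8 kcal/mol above the separate molecules, in free energy.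

Where does the count begin? Our two partners offer two zeros. From the complex of both partners the electronic barrier is 2.7 kcal/mol higher than from the separate molecules. The same saddle point carries a second figure on this count, a barrier that comes to 48.0 kcal/mol above the two partners' complex, in electronic energy. Its counterpart on the same zero is a barrier that comes to 49.4 kcal/mol above the complex of both partners, in free energy. The potential was trained to match ωB97M-V in def2-TZVPD.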